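Student: Which bonds have to be made and broken in `O[C:4]1=[CH:1]C[C:3](O)=[CH:5]N1>>O[C:4]12N[CH:5]1[C:3]1(O)C[CH:1]21`, and how high is the barrier?

Tutor: The steps of one class all share one pattern of changing bonds between the same elements; in this step two carbon-carbon bonds form and two carbon-carbon double bonds become single bonds; the members are steps that start from one molecule, taken from a public data set and computed anew. Membership goes by the changing bonds and by which of them share an atom, not by what else the molecule bears; the largest member has 9 non-hydrogen atoms.

C4-C5 forms, and C3-C1 forms in the same step. C4-C1 drops to a single bond, and C3-C5 drops to a single bond. The reactant is one six-membered ring of five carbons and one nitrogen, drawn with two hydroxyl groups. The ring nitrogen, with its hydrogen, links C4 and C5; a methylene carbon links C1 and C3. C4 bears a hydroxyl group and is double-bonded to C1, which bears one hydrogen. C3 bears the second hydroxyl group and is double-bonded to C5, which bears one hydrogen. At the saddle point the reacting atoms C4, C5, C3 and C1 form a ring of four atoms. The product has no carbon-carbon double bond, and two three-membered rings are new: one of C4, C5 and the nitrogen, one of C3, C1 and the methylene carbon. In it C4 and C3 each bear a hydroxyl group and three ring bonds, and C1 and C5 each bear one hydrogen and three ring bonds.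

One level throughout, B3LYP-D3(BJ)/def2-SVP, gas phase, geometries and harmonic frequencies included; in this class one molecule passes through the saddle point; each barrier is taken from the minimum at the reactant end of the path. To the electronic barrier is added the change in zero-point energy, the energy that a molecule's vibrations keep even at absolute zero. In electronic energy the barrier is 98.6 kcal/mol, with zero-point energy 96.5 kcal/mol: this step's correction comes to -2.1 kcal/mol. Over 45 counted steps of the class: a median correction of -1.7 kcal/mol, -2.5 kcal/mol to -0.2 kcal/mol for four in five; this step's correction lies inside that range. With only the electronic barrier of a further step in hand: take off 1.7 kcal/mol, keep 1.5 kcal/mol as margin; at least four of five counted steps lay inside. Tried on this step: 98.6 kcal/mol with 1.7 kcal/mol taken off comes to 96.9 kcal/mol; the calculation gives 96.5 kcal/mol: 0.4 kcal/mol off, inside the margin.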